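`[H]/[C-:7]=[N+:9](\N)[C:3]1(C)NO1`

Which bonds have to be made and broken in this step, and how high is its barrier?

C3-C7 has to form and C3-N9 has to break, in the reaction `[H]/[C-:7]=[N+:9](\N)[C:3]1(C)NO1>>C[C:3]1(/[CH:7]=[N:9]/N)NO1`. A carbon-carbon bond forms and a carbon-nitrogen bond breaks: this pattern the step shares with the other members of its class, steps that start from one molecule, all from a public data set, all recomputed alike. For the class it counts which bonds change and which of them share an atom, nothing else in the molecule; no member has more than 10 non-hydrogen atoms.

Let us read the reactant from the carbon that receives the new bond. C7 carries one hydrogen and a formal negative charge, and it is doubly bonded to N9. N9 carries a formal positive charge, and besides C7 it has two singly bonded neighbours: an amino group and C3. C3 carries a methyl group and belongs to a three-membered ring. The other two ring members are a nitrogen bearing one hydrogen and an oxygen, and these two are bonded to each other. The molecule as a whole is neutral, with its two opposite formal charges on the neighbouring atoms C7 and N9. C3 is the atom that changes partners: it holds N9 on the left of the arrow and C7 on the right. What is new in the product is the C3-C7 bond. C7 now bears its hydrogen, C3 and the double bond to N9, while N9 bears C7 and the amino group, and both atoms are free of formal charge.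

Gas phase, electronic energies, barriers from the minimum at the reactant end of the path; the geometries come from B3LYP-D3(BJ)/def2-SVP. 48.3 kcal/mol at B3LYP-D3(BJ)/def2-SVP, 48.5 kcal/mol at ωB97M-V/def2-TZVP: this step's barrier moves by +0.2 kcal/mol between the two. Its class, 155 steps computed alike, has a median of +0.3 kcal/mol for that change, with eight of ten from -5.1 kcal/mol to +6.3 kcal/mol: this step lies inside that span. A small median move, +0.3 kcal/mol: the allowance is what to mind; what carries over to a next step computed alike is the barrier at B3LYP-D3(BJ)/def2-SVP plus the class's median, with an allowance of 6.0 kcal/mol, as an estimate of the barrier at ωB97M-V/def2-TZVP: it held in eight of ten or more of these steps. This step's own barriers, 48.3 kcal/mol at B3LYP-D3(BJ)/def2-SVP and 48.5 kcal/mol at ωB97M-V/def2-TZVP, differ by 0.2 kcal/mol; the sum with the median, 48.6 kcal/mol, is 0.1 kcal/mol off, within the allowance. This step is one of the 155 steps counted.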